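Drawn as `CC(C)(C)O[C:5]1=[C:9](C(F)(F)F)[O:1][C:4](=[O:7])[C:2]1=[O:6]>>CC(C)(C)O[C:5]([C:9](C(F)(F)F)=[O:1])=[C:2]=[O:6].[C-:4]#[O+:7]`, the step starts from a five-membered ring. The tert-butoxy group sits on C5 and the trifluoromethyl group on C9, and these two carbons share the ring double bond. O1 joins C9 to the carbonyl carbon C4, and C4 is bonded to a second carbonyl carbon, C2, which closes the ring to C5.

As drawn, from left to right, this step is a loss of carbon monoxide from a furan-2,3-dione to an alpha-oxoketene.

The drawing shows what must change: O1-C4 and C4-C2 break in the same step, and C4 leaves with O7 as carbon monoxide. O1-C9 rises to a double bond, C5-C9 drops to a single bond and C2-C5 rises to a double bond.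

From the structures one would expect the neighbouring carbonyl groups at C2 and C4 to repel each other. The forecaster reasoned that O1 should be a poor donor toward C4. Both effects should weaken the two bonds that must break. The forecaster mistakenly held that the tert-butoxy group should stabilise the ketene end of the product, though an alkoxy group in fact destabilises a ketene, and reasoned that the trifluoromethyl group should favour the shift of electron density toward O1. For the energy of the whole step, the forecaster reasoned that the loss of the carbonyl repulsion and the gain of a delocalised open product should be set against the exchange of a carbon-carbon bond and a carbon-oxygen bond for the triple bond of carbon monoxide. The forecaster expected the step to be uphill in electronic energy.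

Unless something else is named, an energy here is an electronic energy at ωB97M-V/def2-TZVP on geometries from B3LYP-D3(BJ)/def2-SVP in the gas phase, and a barrier is counted from the reactant at its lowest located minimum. The calculation finds a barrier in electronic energy above the reactant at its lowest located minimum at ωB97M-V/def2-TZVP//B3LYP-D3(BJ)/def2-SVP in the gas phase that comes to 29.9 kcal/mol. On the height of the climb, the blind forecast of 33.0 kcal/mol for the barrier in electronic energy above the reactant at its lowest located minimum at ωB97M-V/def2-TZVP//B3LYP-D3(BJ)/def2-SVP in the gas phase was 3.1 kcal/mol too high.

A further zero is the minimum that the path itself reaches on the reactant side. From there the step shows a barrier in electronic energy above the minimum at the reactant end of the path at ωB97M-V/def2-TZVP//B3LYP-D3(BJ)/def2-SVP in the gas phase that comes to 29.9 kcal/mol.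

The level of theory is the next thing to vary. With the saddle point and the minima on both sides kept as optimised at B3LYP-D3(BJ)/def2-SVP, the barrier in electronic energy above the reactant at its lowest located minimum in the gas phase comes to 29.9 kcal/mol at B3LYP-D3(BJ)/def2-SVP, 28.6 kcal/mol at M06-2X/6-311+G(d,p), 37.1 kcal/mol at PBE0-D3(BJ)/def2-SVP, 30.9 kcal/mol at ωB97X-D/6-311+G(d,p) and 29.9 kcal/mol at ωB97M-V/def2-TZVP. Measured from the geometry's own level, going from B3LYP-D3(BJ)/def2-SVP to M06-2X/6-311+G(d,p)//B3LYP-D3(BJ)/def2-SVP, in electronic energy in the gas phase, lowers the barrier, counted from the reactant at its lowest located minimum, by 1.3 kcal/mol, while going from B3LYP-D3(BJ)/def2-SVP to ωB97X-D/6-311+G(d,p)//B3LYP-D3(BJ)/def2-SVP, in electronic energy in the gas phase, raises the barrier, counted from the reactant at its lowest located minimum, by 1.1 kcal/mol. Going from B3LYP-D3(BJ)/def2-SVP to PBE0-D3(BJ)/def2-SVP//B3LYP-D3(BJ)/def2-SVP, in electronic energy in the gas phase, raises the barrier, counted from the reactant at its lowest located minimum, by 7.2 kcal/mol.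

Continuum models of two solvents come last. Going from the gas phase to a conductor-like polarizable continuum model of toluene at B3LYP-D3(BJ)/def2-SVP, in electronic energy, moves the barrier, counted from the reactant at its lowest located minimum, by 0.8 kcal/mol, which counts as about the same, and going from the gas phase to the SMD (solvation model based on density) continuum model of toluene at B3LYP-D3(BJ)/def2-SVP, in electronic energy, raises the barrier, counted from the reactant at its lowest located minimum, by 1.9 kcal/mol. Going from the gas phase to a conductor-like polarizable continuum model of acetonitrile at B3LYP-D3(BJ)/def2-SVP, in electronic energy, raises the barrier, counted from the reactant at its lowest located minimum, by 1.5 kcal/mol, and going from the gas phase to the SMD (solvation model based on density) continuum model of acetonitrile at B3LYP-D3(BJ)/def2-SVP, in electronic energy, raises the barrier, counted from the reactant at its lowest located minimum, by 2.8 kcal/mol.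

The path closes with a reaction energy in electronic energy between the minima at the two ends of the path at ωB97M-V/def2-TZVP//B3LYP-D3(BJ)/def2-SVP in the gas phase that comes to 14.6 kcal/mol. The same two minima show a reaction energy in electronic energy between the minima at the two ends of the path at B3LYP-D3(BJ)/def2-SVP in the gas phase that comes to 20.7 kcal/mol. Full separation brings a reaction energy in electronic energy between the separate, relaxed molecules of the two sides at ωB97M-V/def2-TZVP//B3LYP-D3(BJ)/def2-SVP in the gas phase that comes to 17.2 kcal/mol. The blind forecast of 7.0 kcal/mol for the reaction energy in electronic energy between the separate, relaxed molecules of the two sides at ωB97M-V/def2-TZVP//B3LYP-D3(BJ)/def2-SVP in the gas phase was 10.2 kcal/mol too low.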